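`COC(=O)C[C:1]#[C:2][CH2:7][O:6][C:9](C)=[CH2:8]>>COC(=O)C[C:1]([CH2:8][C:9](C)=[O:6])=[C:2]=[CH2:7]`

`C[C:9](=[CH2:8])[O:6][CH2:7][C:2]#[C:1]c1ccc(C#N)cc1>>C[C:9]([CH2:8][C:1](c1ccc(C#N)cc1)=[C:2]=[CH2:7])=[O:6]`

Read from left to right, both reactions drawn here are of one class: each is a propargyl Claisen-type [3,3]-sigmatropic rearrangement to an allene.

The two structures differ in a single group: the (methoxycarbonyl)methyl member carries a methylene bonded to a methyl ester, and the 4-cyanophenyl member carries a benzene ring with a cyano group para to the alkyne. Apart from this group, the two reactants are the same propargyl enol ether. O6 links the propargylic methylene C7 to the alkene carbon C9, and C9 bears a methyl group and a double bond to the terminal methylene C8. C7 is joined to C2, and C2 is triply bonded to C1. In both reactions, the new bond C8-C1 forms and O6-C7 breaks. In the same step, C9-O6 rises to a double bond, C7-C2 rises to a double bond, C8-C9 drops to a single bond, and the triple bond C2-C1 becomes a double bond. The six atoms C1, C2, C7, O6, C9 and C8 make up the ring of the transition state. The varied group is bonded directly to C1, the atom that receives the new bond to C8. Each product is an allene with C7 as its terminal methylene, C2 as its central carbon and C1 as its substituted end. In addition to the varied group, C1 now holds a side chain in which C8 connects it to the ketone carbon C9, which keeps its methyl group and is double-bonded to O6.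

The geometries come from B3LYP-D3(BJ)/def2-SVP for both levels; which barrier is the lower is said only for gaps over 1.0 kcal/mol; the kind of energy and the medium stay the same throughout: electronic energy, in the gas phase; the zero of both barriers is the reactant at its lowest located minimum. At M06-2X/def2-TZVP, the (methoxycarbonyl)methyl member has a barrier of 31.8 kcal/mol and the 4-cyanophenyl member one of 34.3 kcal/mol; the gap is 2.5 kcal/mol, and the lower barrier is the (methoxycarbonyl)methyl member's. The barriers at ωB97M-V/def2-TZVP are 30.1 kcal/mol for the (methoxycarbonyl)methyl member and 32.7 kcal/mol for the 4-cyanophenyl member: the two lie 2.6 kcal/mol apart, and the (methoxycarbonyl)methyl member has the lower barrier. Set against M06-2X/def2-TZVP, ωB97M-V/def2-TZVP moves the (methoxycarbonyl)methyl member's barrier by -1.7 kcal/mol and the 4-cyanophenyl member's by -1.6 kcal/mol; taken as the 4-cyanophenyl member's barrier less the (methoxycarbonyl)methyl member's, the gap is +2.5 kcal/mol at M06-2X/def2-TZVP and +2.6 kcal/mol at ωB97M-V/def2-TZVP, a move of 0.1 kcal/mol. Across 100 counted pairs of 73 reactions in this class, a gap moves by 0.2 kcal/mol in the median where a barrier moves by 1.5 kcal/mol (sizes alone), and by 0.6 kcal/mol or less in eight pairs of ten; the order that is called at M06-2X/def2-TZVP, in 78 pairs, stands at ωB97M-V/def2-TZVP in 74, is turned round in none and is too close to call in 4; this pair is among those counted. Should a further pair of this class come up, the gap at M06-2X/def2-TZVP stands for the gap at ωB97M-V/def2-TZVP, give or take 0.6 kcal/mol in eight cases of ten; a barrier by itself moves by 1.5 kcal/mol in the median, at least twice as far as a gap (0.2 kcal/mol); what is counted is what the change of level does to a pair's gap, not the error of either level. This pair's gap moves by 0.1 kcal/mol, within the allowance of 0.6 kcal/mol; the order of the two holds, with the (methoxycarbonyl)methyl member the lower at M06-2X/def2-TZVP as at ωB97M-V/def2-TZVP.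

How often such an estimate holds was counted on some computed cases of the class; for further cases it may hold less often.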